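Question: for the step `C[C:8](=[N:5]/N)/[C:9](C)=[CH:1]/O>>C[C:8]1=[C:9](C)[C@@H:1](O)[N:5]1N`, which bonds have to change between the labelled atoms, and what barrier belongs to it?

A carbon-nitrogen bond forms, a carbon-carbon single bond becomes a double bond, a carbon-carbon double bond becomes a single bond and a carbon-nitrogen double bond becomes a single bond: this step and the other members of its class, steps that start from one molecule, taken from a public data set and computed anew, share this pattern of bonds. The class takes in which changing bonds share an atom and leaves out all else in a structure; in size the members go up to 9 non-hydrogen atoms.

The bond to be made is C1-N5; in the reactant these two atoms are linked through C9 and C8. No bond of the drawing breaks. Three bonds change order: C9-C1 drops to a single bond, C8-N5 drops to a single bond, and C8-C9 rises to a double bond. The reactant, an open-chain molecule, is at once an enol and a hydrazone. The enol part is the double bond C9-C1, with a hydroxyl group and one hydrogen on C1 and a methyl group on C9. The hydrazone part is the double bond C8-N5, with a methyl group on C8 and an amino group on N5. The product `C[C:9]1=[C:8](C)[N:5](N)[C@@H:1]1O` holds a new four-membered ring of C1, N5, C8 and C9. In that ring C1 is a drawn stereocentre bearing the hydroxyl group and one hydrogen, and N5 bears the amino group besides C1 and C8.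

One level throughout, B3LYP-D3(BJ)/def2-SVP, gas phase, geometries and harmonic frequencies included; in this class one molecule passes through the saddle point; each barrier is taken from the minimum at the reactant end of the path. The energy that vibrations keep at absolute zero, the zero-point energy, differs between starting point and saddle point: that difference is added to the electronic barrier. In electronic energy the barrier is 53.5 kcal/mol, with zero-point energy 51.9 kcal/mol: this step's correction comes to -1.6 kcal/mol. Over 212 counted steps of the class: a median correction of -1.3 kcal/mol, -2.0 kcal/mol to -0.8 kcal/mol for four in five; this step's correction lies inside that range. With 1.3 kcal/mol taken off, the electronic barrier met the barrier with zero-point energy within 0.7 kcal/mol in at least four of five counted steps; the same serves for a further step of the class. Tried on this step: 53.5 kcal/mol with 1.3 kcal/mol taken off comes to 52.2 kcal/mol; the calculation gives 51.9 kcal/mol: 0.3 kcal/mol off, inside the margin.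

How often such an estimate holds was counted on some computed cases of the class; for further cases it may hold less often.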